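`C=N/[N+:6](C)=[C-:5]\[CH2:8][CH2:3]C`

The bonds that have to be made and broken join the labelled atoms C3, C5 and C8 of `C=N/[N+:6](C)=[C-:5]\[CH2:8][CH2:3]C>>C=N[N:6](C)[C:5](=[CH2:8])[CH2:3]C`. The steps of one class all share one pattern of changing bonds between the same elements; in this step a carbon-carbon bond forms, a carbon-carbon bond breaks, a carbon-carbon single bond becomes a double bond and a carbon-nitrogen double bond becomes a single bond; the members are steps that start from one molecule, taken from a public data set and computed anew. The class takes in which changing bonds share an atom and leaves out all else in a structure; in size the members go up to 10 non-hydrogen atoms. The reactant is an open chain drawn with two formal charges, plus on N6 and minus on C5, and with a double bond between these two atoms. C5 bears no hydrogen and has two neighbours, N6 and the methylene carbon C8. N6 carries a methyl group and a second nitrogen, which is doubly bonded to a terminal methylene group. C8 links C5 to C3, another methylene carbon, and C3 ends the chain with a methyl group. In the step the C3-C5 bond forms and the C3-C8 bond breaks, and C3 carries its methyl group from C8 to C5. C5-C8 rises to a double bond and N6-C5 drops to a single bond. At the saddle point C3, C5 and C8 form a ring of three atoms, and N6 lies outside it. The product is neutral, and C5 now bears N6, the ethyl group headed by C3, and the terminal methylene carbon C8. Both barriers are electronic energies in the gas phase, counted from the minimum at the reactant end of the path, on geometries from B3LYP-D3(BJ)/def2-SVP. This step's barrier reads 44.6 kcal/mol at M06-2X/def2-TZVP and 46.0 kcal/mol at ωB97M-V/def2-TZVP, a move by +1.4 kcal/mol. The class's own record, 137 steps computed alike: a median move of +2.1 kcal/mol, eight of ten from +1.2 kcal/mol to +2.8 kcal/mol: this step lies inside that span. Take the barrier at M06-2X/def2-TZVP of a next step computed alike and add the median of its class; the barrier at ωB97M-V/def2-TZVP should lie within 0.9 kcal/mol of that: the sum lay that near in eight of ten or more of the steps counted. Taken as it is, this step's barrier at M06-2X/def2-TZVP misses the one at ωB97M-V/def2-TZVP by 1.4 kcal/mol; with the median added the sum reads 46.7 kcal/mol and misses by 0.7 kcal/mol: within the allowance. This step is one of the 137 steps counted.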